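The forecaster could see the drawn structures, the bonds that change, the level and the medium, and it knew what was being asked. It could see no energy, no length, no bond order and no charge from the calculation. The reaction as drawn is `[CH:9]#[CH:3].C1CC(O[BH:4]OC2CCC2)C1>>C1CC(O[B:4](OC2CCC2)[CH:9]=[CH2:3])C1`. As drawn, from left to right, this step is a hydroboration of an alkyne by a free monomeric borane, boron and hydrogen adding to one side over four centres. Partner A is `[CH:9]#[CH:3]`, which bears C3 and C9, and partner B is `[BH:4](OC1CCC1)OC1CCC1`, which bears B4 and H4. The drawing shows C9-B4 and C3-H4 as new bonds, while B4-H4 breaks. Boron carries two oxygen atoms, and each oxygen carries a four-membered carbon ring.

How high should the barrier be? The forecaster reasoned that the two alkoxy groups would donate lone-pair density into the empty boron orbital. It reasoned that boron would then be a much weaker electrophile than in an unsubstituted borane. The forecaster expected a weak initial contact with the alkyne and a shallow complex. It thought that the transition state would need considerable reorganisation before boron could accept electrons from the carbon-carbon pi bond. The forecaster concluded that the barrier should stand well above those of unsubstituted boranes.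

What should the transition state look like? The forecaster reasoned that the weaker electrophile would give a more synchronous and somewhat more advanced structure than a bare borane. It expected B4-H4 to be stretched appreciably beyond its normal length. It expected C9-B4 to be substantially formed, somewhere between a full single bond and a mere contact. H4 should stand in mid-transfer. The forecaster concluded that the bond changes would be partly advanced to a comparable degree, and that the transition state would be central.

What kind of path connects the two ends? The optimised transition state has a single imaginary frequency of 659i cm-1. The path has a single stage.

How much does the climb to that structure cost? Unless something else is named, an energy here is an enthalpy at ωB97X-D/def2-TZVP on geometries from B3LYP-D3(BJ)/def2-SVP in the gas phase, and a barrier is counted from the complex of the two partners. The cost can be divided between the two molecules. The electronic distortion energy of partner A at B3LYP-D3(BJ)/def2-SVP in the gas phase, 6.7 kcal/mol, is smaller than that of partner B, 34.6 kcal/mol. For the whole climb, the 6.7 kcal/mol of electronic energy to distort partner A, the 34.6 kcal/mol of electronic energy to distort partner B and the electronic interaction energy of -9.8 kcal/mol between them add up to the barrier of 31.5 kcal/mol in electronic energy above the separated molecules at B3LYP-D3(BJ)/def2-SVP in the gas phase. The height of the step comes to a barrier of 35.8 kcal/mol in enthalpy above the complex of the two partners at ωB97X-D/def2-TZVP//B3LYP-D3(BJ)/def2-SVP in the gas phase. The blind forecast of 23.0 kcal/mol for the barrier in enthalpy above the complex of the two partners at ωB97X-D/def2-TZVP//B3LYP-D3(BJ)/def2-SVP in the gas phase was 12.8 kcal/mol too low. Beyond the saddle point comes a reaction energy of -45.6 kcal/mol in enthalpy between the minima at the two ends of the path at ωB97X-D/def2-TZVP//B3LYP-D3(BJ)/def2-SVP in the gas phase.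

Which way does electron density move on the way up? Charges are IAO charges and bond orders are Wiberg bond orders in the IAO basis, at B3LYP-D3(BJ)/def2-SVP. Among the frontier orbitals, the gap from the HOMO of partner A to the LUMO of partner B at B3LYP-D3(BJ)/def2-SVP, 8.8 eV, is larger than the gap from the HOMO of partner B to the LUMO of partner A at B3LYP-D3(BJ)/def2-SVP, 8.5 eV. At the saddle point, partner A has given up 0.21 e of charge at the transition state, and partner B has taken up 0.21 e of charge at the transition state. The atom that receives the hydrogen has a charge of -0.21 e on C3 at the reactant end of the path and a charge of -0.04 e on C3 at the transition state. The boron atom has a charge of 0.36 e on B4 at the reactant end of the path and a charge of 0.32 e on B4 at the transition state.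

How long are the changing bonds at the saddle point? The new carbon-boron bond shows C9-B4 measuring 1.79 Å. The forecast of 1.80 Å for C9-B4 was 0.01 Å too long, which counts as a hit. The same bond ends with C9-B4 measuring 1.57 Å at the product end of the path. The boron-hydrogen bond shows B4-H4 measuring 1.21 Å at the reactant end of the path, then B4-H4 measuring 1.27 Å at the transition state. The forecast of 1.40 Å for B4-H4 was 0.13 Å too long. The new carbon-hydrogen bond shows C3-H4 measuring 1.73 Å, then C3-H4 measuring 1.10 Å at the product end of the path.

Which of these motions carries the imaginary mode? C3-H4 makes up 81% of the stretching of the three forming and breaking bonds in the imaginary mode, and C9-B4 makes up 16% of the stretching of the three forming and breaking bonds in the imaginary mode. The remaining share is small enough to state on its own: B4-H4 makes up 4% of the stretching of the three forming and breaking bonds in the imaginary mode.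

How far has each bond come at the saddle point? The optimised structure has a bond order of 0.52 for C9-B4 at the transition state, a bond order of 0.17 for C3-H4 and a bond order of 0.69 for B4-H4. The bond between the two carbons has a bond order of 2.33 for C9-C3. As for progress, C9-B4 has made 53% of its change in bond order. Of the other two, C3-H4 has made 18% of its change in bond order, and B4-H4 has made 27% of its change in bond order. At the transition state, C3-H4 is less advanced than C9-B4, and at the transition state, B4-H4 is less advanced than C9-B4. The bond changes are thus less evenly advanced than the forecaster expected. On average the three forming and breaking bonds stand at 33% of their change in bond order at the transition state, and the calculation has a synchronicity of 0.69 at the transition state. The blind forecast that the transition state would be central does not hold: this is an early transition state.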